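Student: How high is the barrier for closing `C/C=C(N)/N=N/N` to `CC1C(N)=NN1N`, and how does the number move when the level of theory changes?

Tutor: Let us begin with the bonds, using the labelled reaction `C/[CH:3]=[C:7](N)/[N:5]=[N:1]/N>>C[CH:3]1[N:1](N)[N:5]=[C:7]1N`. C3-N1 forms, and that is the only new bond. In the open chain, C3 is the alkene carbon that carries the methyl group. It is joined to C7, which bears an amino group. C7 is joined to N5, and N5 to N1, which bears the other amino group. So C3 and N1 are the two ends of a chain of four atoms, and joining them closes a ring. The rest is a shuffle of double bonds along that chain. C7-C3 drops to a single bond. C7-N5 rises to a double bond. N5-N1 drops to a single bond. At the saddle point the reacting atoms form a ring of four atoms.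

Now the questions. How high is the climb to that saddle point? What do other functionals and another basis set give on the same optimised structures? Does the number move when the level changes, and which way?

An energy needs its convention spelled out, and here barriers are counted from the minimum at the reactant end of the path; unless something else is named they are given in electronic energy, in the gas phase, at B3LYP-D3(BJ)/def2-SVP. The other levels are single points on the structures found there.

For the barriers, the calculation gives the following answer: with the saddle point and the minima on both sides kept as optimised at B3LYP-D3(BJ)/def2-SVP, the barrier in electronic energy above the minimum at the reactant end of the path in the gas phase comes to 35.1 kcal/mol at B3LYP/def2-SVP, 36.0 kcal/mol at M06-2X/def2-TZVP and 34.9 kcal/mol at B3LYP-D3(BJ)/def2-SVP.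

The reaction energies come next, taking the geometry's own level to begin. There the calculation gives a reaction energy of 14.8 kcal/mol in electronic energy between the minima at the two ends of the path at B3LYP-D3(BJ)/def2-SVP in the gas phase. The same functional stripped of its correction term gives a reaction energy of 15.4 kcal/mol in electronic energy between the minima at the two ends of the path at B3LYP/def2-SVP//B3LYP-D3(BJ)/def2-SVP in the gas phase. The other functional with its own basis set gives a reaction energy of 10.9 kcal/mol in electronic energy between the minima at the two ends of the path at M06-2X/def2-TZVP//B3LYP-D3(BJ)/def2-SVP in the gas phase.

Now back to the barrier and its shifts, in the same order of levels. According to the calculation, going from B3LYP-D3(BJ)/def2-SVP to B3LYP/def2-SVP//B3LYP-D3(BJ)/def2-SVP, in electronic energy in the gas phase, moves the barrier, counted from the minimum at the reactant end of the path, by 0.2 kcal/mol, which counts as about the same. For the second change of level, going from B3LYP-D3(BJ)/def2-SVP to M06-2X/def2-TZVP//B3LYP-D3(BJ)/def2-SVP, in electronic energy in the gas phase, raises the barrier, counted from the minimum at the reactant end of the path, by 1.2 kcal/mol.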